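`C=[C:5]1O[C:1](C)=[C:7](C)[CH2:3]1`

Take this step as drawn, and note the methyl group on C1 and the methyl group on C7: `C=[C:5]1O[C:1](C)=[C:7](C)[CH2:3]1>>C=[C:5]1O[C:1]1(C)[C:7](C)=[CH2:3]`. A carbon-carbon bond forms, a carbon-carbon bond breaks, a carbon-carbon single bond becomes a double bond and a carbon-carbon double bond becomes a single bond: this step and the other members of its class, steps that start from one molecule, taken from two public data sets and computed anew, share this pattern of bonds. The class takes in which changing bonds share an atom and leaves out all else in a structure; in size the members go up to 10 non-hydrogen atoms.

Now read the reactant with me. What do you have on the left? A ring of five atoms: the oxygen, C1, C7, C3 and C5. The oxygen joins C1 to C5, and C3, a methylene carbon, links C7 to C5. C1 and C7 share the one double bond of the ring, and each of them bears a methyl group. And C5? It bears a methylene group outside the ring, held by a double bond.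

Which bonds change between these atoms? C1-C5 forms, between two carbons that both sit on the oxygen. C3-C5 breaks. C3-C7 rises to a double bond, and C1-C7 drops to a single bond.

What do you get on the right? A new ring of three atoms: the oxygen, C1 and C5, with the methylene group on C5 outside it. C1 now bears its methyl group and an isopropenyl group, made up of C7, the methyl group on C7, and C3 as its methylene end.

The two barriers told here count from the minimum at the reactant end of the path; in this class one molecule passes through the saddle point; all at B3LYP-D3(BJ)/def2-SVP in the gas phase, the geometries and harmonic frequencies too. The zero-point energy is the vibrational energy left at absolute zero; the saddle point's share less the starting point's is added to the electronic barrier. A correction of -3.2 kcal/mol leads from this step's barrier of 94.2 kcal/mol in electronic energy to 91.0 kcal/mol with zero-point energy. Among 812 steps of this class the correction runs from -3.5 kcal/mol to -1.4 kcal/mol in four cases of five, with -2.6 kcal/mol as its median; the step told here lies inside that range. An estimate for a further step of the class: its electronic barrier with 2.6 kcal/mol taken off, give or take 1.2 kcal/mol; at least four counted steps in five bear that out. For this step the median correction gives 91.6 kcal/mol, the computed barrier 91.0 kcal/mol: a gap of 0.6 kcal/mol, inside the margin.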